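`C[N+:2](=[CH2:4])[CH-:1][C:9](Cl)=[C:10](C)[CH3:8]`

A: One group differs between the two reactants: C9 carries chloro in `C=[N+](C)[CH-]C(Cl)=C(C)C` and methoxycarbonyl in `C=[N+](C)[CH-]C(C(=O)OC)=C(C)C`. Everything else in the two structures is identical.

B: What reaction are we looking at?

A: Drawn for the chloro member, it is `C[N+:2](=[CH2:4])[CH-:1][C:9](Cl)=[C:10](C)[CH3:8]>>C[N:2]([CH3:4])/[CH:1]=[C:9](/Cl)[C:10](C)=[CH2:8]`. The methoxycarbonyl member carries the same labels on its reacting atoms. In the reactant, C1 bears the formal negative charge and N2 the formal positive one, and C4 is the methylene end on N2. H8 moves from C8, a methyl carbon on C10, over to C4: H8-C8 breaks and H8-C4 forms. In the drawing, C8-C10 rises to a double bond, C9-C1 rises to a double bond, C10-C9 drops to a single bond and N2-C4 drops to a single bond.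

B: And where does the varied group stand relative to that hydrogen?

A: C9 is an end of neither H8-C8 nor H8-C4. It lies two bonds from C8, through C10, and three bonds from C4, through C1 and N2.

B: That leaves two open questions. What does the swap do to the barrier, and what does it do to H8-C8 and H8-C4 at the transition state?

A: For the energies, here the level is ωB97M-V/def2-TZVP//B3LYP-D3(BJ)/def2-SVP in the gas phase, energies are told in electronic energy and a barrier is measured from the reactant at its lowest located minimum, save where something else is named. In the calculation, from the methoxycarbonyl member to the chloro member the barrier in electronic energy above the reactant at its lowest located minimum at ωB97M-V/def2-TZVP//B3LYP-D3(BJ)/def2-SVP in the gas phase goes up by 2.8 kcal/mol, from 4.8 kcal/mol to 7.6 kcal/mol.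

B: Now the transition states. Take H8-C8 next, the bond at the carbon two bonds from C9.

A: For the bonds, by bond order is meant the Wiberg bond order in the IAO basis, by charge the IAO charge, at B3LYP-D3(BJ)/def2-SVP. At that carbon, the share of its change in bond order that H8-C8 has made at the transition state of the chloro member, 38%, is larger than that at the transition state of the methoxycarbonyl member, 29%.

B: And the bond forming at C4?

A: On the receiving side, the share of its change in bond order that H8-C4 has made at the transition state of the methoxycarbonyl member, 28%, is smaller than that at the transition state of the chloro member, 36%.

B: Within each member, how do the two bonds stand against each other?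

A: H8-C8 and H8-C4 are about equally far along at the transition state of the methoxycarbonyl member, and H8-C8 and H8-C4 are about equally far along at the transition state of the chloro member. As for the place on the path, the transition state is early in both members.

B: What charge sits on the receiving carbon?

A: The charge on C4 at the transition state of the chloro member, -0.30 e, is more positive than that at the transition state of the methoxycarbonyl member, -0.33 e. Around the departing end, the two members are about the same in the charge on H8 and the charge on C8, all at the transition state.

B: Where does each step end?

A: The products are `C=C(C)/C(Cl)=C\N(C)C` and `C=C(C)/C(=C\N(C)C)C(=O)OC`. Computed from end to end, the reaction energy in electronic energy between the reactant and the product, each at its lowest located minimum at ωB97M-V/def2-TZVP//B3LYP-D3(BJ)/def2-SVP in the gas phase for the chloro member, -23.8 kcal/mol, is higher than that for the methoxycarbonyl member, -31.9 kcal/mol.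

B: One more look: what are the barriers at the level that produced the geometries?

A: The barrier in electronic energy above the reactant at its lowest located minimum at B3LYP-D3(BJ)/def2-SVP in the gas phase for the chloro member, 4.9 kcal/mol, is higher than that for the methoxycarbonyl member, 2.2 kcal/mol.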